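`C[C:5]1=[CH:2]C[CH:4]=[CH:9]1.CCC[CH:6]=[O:3]>>CCC[C@@H:6]1[C@H:2]2C[C@H:4]([CH:9]=[C:5]2C)[O:3]1`

`C[C:5]1=[CH:2]C[CH:4]=[CH:9]1.FC(F)[CH:6]=[O:3]>>C[C:5]1=[CH:9][C@@H:4]2C[C@H:2]1[C@H:6](C(F)F)[O:3]2`

The pair shown is made of two reactions of a single class: each time, from left to right as drawn, a hetero-Diels-Alder reaction of a diene with a heterodienophile.

Same in both: the diene on the left-hand side is the five-membered carbon ring `C[C:5]1=[CH:2]C[CH:4]=[CH:9]1`, with a methyl group on C5, double bonds C2-C5 and C4-C9, and a methylene carbon between C2 and C4. Its partner on the left-hand side is an aldehyde with the double bond C6-O3: `CCCC=O` in the propyl member, `O=CC(F)F` in the difluoromethyl member.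

The right-hand side of each reaction is one molecule: `CCC[C@H:6]1[O:3][C@H:4]2[CH:9]=[C:5](C)[C@@H:2]1C2` for the propyl member, `C[C:5]1=[CH:9][C@@H:4]2C[C@H:2]1[C@H:6](C(F)F)[O:3]2` for the difluoromethyl member. Two bonds appear there that the left-hand side lacks: C2-C6 forms, and C4-O3 forms. C2-C5 drops to a single bond, C9-C4 drops to a single bond, C6-O3 drops to a single bond, and C5-C9 rises to a double bond. C2, C6, O3, C4, C9 and C5 now make a ring of six atoms, with the methylene carbon as a bridge between C2 and C4.

The one group changed between the members is the group on C6: propyl in the propyl member, difluoromethyl in the difluoromethyl member. On each side it sits directly on C6, itself one of the atoms whose bonds change.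

Reactants and products keep the structures optimised at B3LYP-D3(BJ)/def2-SVP, at whichever level their energy is computed; what is compared throughout is the electronic reaction energy in the gas phase; which member has the lower, that is the more negative, reaction energy is said only for differences above 1.0 kcal/mol; right-hand side less left-hand side, taken between the separate, relaxed molecules of the two sides: that is either member's reaction energy.

The propyl member has a reaction energy of -2.3 kcal/mol at B3LYP/def2-SVP, the difluoromethyl member one of -12.0 kcal/mol, so that the difluoromethyl member lies 9.7 kcal/mol lower.

At B3LYP-D3(BJ)/def2-SVP the propyl member shows a reaction energy of -9.7 kcal/mol, the difluoromethyl member one of -19.2 kcal/mol; the two differ by 9.5 kcal/mol, with the difluoromethyl member the lower.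

Subtracting the propyl member's reaction energy from the difluoromethyl member's gives the energy of a formal exchange: the difluoromethyl member's reaction forwards, the propyl member's backwards.

From B3LYP/def2-SVP to B3LYP-D3(BJ)/def2-SVP, -7.4 kcal/mol is the shift of the propyl member's reaction energy and -7.2 kcal/mol that of the difluoromethyl member's; the difference reads -9.7 kcal/mol at B3LYP/def2-SVP and -9.5 kcal/mol at B3LYP-D3(BJ)/def2-SVP and so changes by 0.2 kcal/mol.

The count for this class covers 1,499 pairs built from 1,358 reactions: this change of level shifts a reaction energy by 6.8 kcal/mol and the difference within a pair by 0.4 kcal/mol, median sizes; in eight pairs out of ten the difference changes by at most 1.3 kcal/mol; ranking is possible at B3LYP/def2-SVP for 1,148 pairs: at B3LYP-D3(BJ)/def2-SVP the ranking comes out the same in 1,013, opposite in 6, too close to call in 129; the pairs counted for the class include this pair.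

In the case of one more pair from this class, the difference at B3LYP/def2-SVP is kept as the estimate at B3LYP-D3(BJ)/def2-SVP, with 1.3 kcal/mol either way covering eight cases out of ten; the lower member stays the lower in 1,013 of 1,148 pairs that can be ranked; for a single reaction energy the median shift is 6.8 kcal/mol: at least twice a difference's 0.4 kcal/mol; the counts compare one setting with the other and give no verdict on either level.

Held against that rule, this pair's difference changes by 0.2 kcal/mol, within the rule's 1.3 kcal/mol; the difluoromethyl member stays the lower member, at B3LYP/def2-SVP and at B3LYP-D3(BJ)/def2-SVP.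

How often such an estimate holds was counted on some computed cases of the class; for further cases it may hold less often.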